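The forecaster reasoned that the ether would split in a single event into a three-membered ring and a small alcohol. What do the structures themselves say? The reactant is `CC(C)(CO)OCN`, written with labels as `C[C:3](C)(O[CH2:8]N)[CH2:5]O`. The products are `C[C:3]1(C)O[CH:8]1N` and `[CH3:5]O`. Four bonds differ between the two sides. C3-C5 breaks and C8-H8 breaks. C5-H8 forms and C3-C8 forms. The four reacting atoms make up a ring of four at the transition state.

How high would the barrier be, judged from the drawings alone? The forecaster argued that the two methyl groups and the oxygen on C3 would let that carbon tolerate positive character. It reasoned that the nitrogen lone pair would ease the departure of H8 from C8. Against this, the forecaster thought that the carbon-carbon bond to be cleaved would be a strong one, and that the hydrogen would have to bridge two carbons not close in the reactant. The forecaster judged that a tight cyclic arrangement making a small ring would be costly. It expected the product side to lie above the reactant, and it concluded that the transition state would therefore be late. The forecaster pictured C3 and C8 as fairly near each other at that point, and it expected C8-H8 to be noticeably stretched.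

What has to be known before any of this can be weighed? To begin with, the geometry. The calculation gives, at the saddle point, lengths of 1.35 Å for C5-H8 and 2.44 Å for C3-C8 and 1.43 Å for C8-H8 and 2.56 Å for C3-C5 at the transition state. Distances alone do not tell how much bonding is present, and a definition is needed: bond orders are Wiberg bond orders in the IAO basis and charges are IAO charges, at B3LYP-D3(BJ)/def2-SVP on the data set's geometries. On the two bonds to hydrogen, the calculation gives a bond order of 0.53 for C5-H8 at the transition state and a bond order of 0.42 for C8-H8. On the two carbon-carbon bonds, it gives a bond order of 0.23 for C3-C8 and a bond order of 0.25 for C3-C5. How far has each bond changed? For the carbon-carbon pair: C3-C5 has made 74% of its change in bond order, and C3-C8 has made 24% of its change in bond order. For the hydrogen pair: C5-H8 has made 55% of its change in bond order, and C8-H8 has made 55% of its change in bond order. Over the whole set, the four forming and breaking bonds have made 52% of their change in bond order on average. Where does the charge sit? The calculation finds a charge of 0.26 e on C3 and a charge of -0.23 e on C5.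

Next come the energies, and their convention has to be fixed beforehand: unless something else is named, an energy here is an electronic energy at B3LYP-D3/TZVP in the gas phase, and a barrier is counted from the reactant as the data set optimised it on its own. The energies are the RGD1 data set's own, at B3LYP-D3/TZVP; the set assigned the saddle point to this reaction with a trained classifier and reports no path followed from it at a DFT level; bond orders and charges are ours, at B3LYP-D3(BJ)/def2-SVP on the data set's geometries. The calculation gives a barrier of 89.8 kcal/mol in electronic energy at B3LYP-D3/TZVP in the gas phase (above the reactant as the data set optimised it on its own). Between the two sides it gives a 23.4 kcal/mol reaction energy in electronic energy at B3LYP-D3/TZVP in the gas phase (between the molecules of the two sides, each as the data set optimised it on its own). For the back reaction it gives a reverse barrier in electronic energy at B3LYP-D3/TZVP in the gas phase (above the separate products, each as the data set optimised it on its own) that comes to 66.4 kcal/mol.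

Now the verdicts, item by item. On the barrier: the blind forecast of 70.0 kcal/mol for the barrier in electronic energy at B3LYP-D3/TZVP in the gas phase (above the reactant as the data set optimised it on its own) was 19.8 kcal/mol too low. On the position of the saddle point: the blind forecast that the transition state would be late does not hold: the saddle point is central. On the ring-closing distance: the blind forecast of 2.05 Å for C3-C8 at the transition state was 0.39 Å too short. On the bond from C8 to the hydrogen: the forecast of 1.40 Å for C8-H8 was 0.03 Å too short, which counts as a hit.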